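Question: how does the ring of `Nc1nc(O)c[nH]1` open to `[NH-][C+](N)N=C=CO`, in what sequence do the bonds change, and how high is the climb?

Start from the drawn structures. The labelled reaction is `N[c:3]1[n:8][c:6]([OH:9])[cH:5][nH:1]1>>N[C+:3]([N:8]=[C:6]=[CH:5][OH:9])[NH-:1]`. The reactant is a five-membered ring made of N1, C3, N8, C6 and C5. C3 sits between the two ring nitrogens and carries an amino group outside the ring. C6 carries the hydroxyl oxygen O9, and its neighbour C5 carries a hydrogen and is bonded to N1, which bears a hydrogen of its own. In the product the ring is gone. C5-N1 breaks, and that opens the ring. C6-O9 breaks and O9-C5 forms, so the hydroxyl group moves from one carbon to the adjacent one. As drawn, the product has a positive formal charge on C3 and a negative one on N1, and C6 stands in the middle of two cumulated double bonds, one to N8 and one to C5. The reacting atoms form a ring of six atoms at the transition state.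

What would one expect from the structures alone? The forecaster reasoned that C5-N1 should be the weakest link, since N1 could hand its electrons into the unit it forms with C3 and N8. It reasoned that the amino group on C3 would support the emerging positive charge there. Only once C5 had lost a bond, the forecaster argued, would the oxygen have a reason to slide across from C6. The forecaster pictured ring cleavage and then oxygen migration as two stages over a single saddle. The forecaster judged that the product should lie high above the reactant, so that the saddle should come late. Loss of the ring's special stability, charge separation and an awkward migration of oxygen were expected to make the barrier very large.

Now follow the path. Two conventions come in here: bond orders are Wiberg bond orders in the IAO basis and charges are IAO charges, and barriers are counted from the minimum at the reactant end of the path; unless something else is named they are given in electronic energy, in the gas phase, at B3LYP-D3(BJ)/def2-SVP.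

Look at the ring bond and at the position of the oxygen near the start of the stretch: 25% into the stretch of the path in which the bonds change, the electronic energy at B3LYP-D3(BJ)/def2-SVP in the gas phase stands at 82.7 kcal/mol above the minimum at the reactant end of the path; O9-C5 is 2.25 Å long (bond order 0.11), C6-O9 is 1.37 Å long (1.01), C5-N1 is 2.39 Å long (0.44).

On the sequence: the blind forecast that C5-N1 would change before O9-C5 along the path holds: along the path O9-C5 lags behind C5-N1. On the shape of the path: the forecast that the path would run in two stages does not hold: along the path the bonds change in one stage.

Where does the top lie? By the calculation, the transition state lies at 64% of the stretch of the path in which the bonds change. On its position: the blind forecast that the transition state would be late holds: judged by how far the bond changes have come, the transition state is late.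

Beyond the top, the thing to look at is the oxygen between its two carbons: 75% into the stretch of the path in which the bonds change, the electronic energy at B3LYP-D3(BJ)/def2-SVP in the gas phase stands at 98.9 kcal/mol above the minimum at the reactant end of the path; O9-C5 is 1.55 Å long (bond order 0.80), C6-O9 is 1.76 Å long (0.43), C5-N1 is 3.42 Å long (0.03).

How high is the climb? The calculation gives a 102.2 kcal/mol barrier in electronic energy above the minimum at the reactant end of the path at B3LYP-D3(BJ)/def2-SVP in the gas phase. On the same geometries the calculation gives a 99.8 kcal/mol barrier in electronic energy above the minimum at the reactant end of the path at ωB97M-V/def2-TZVP//B3LYP-D3(BJ)/def2-SVP in the gas phase. On the height: the blind forecast of 82.0 kcal/mol for the barrier in electronic energy above the minimum at the reactant end of the path at B3LYP-D3(BJ)/def2-SVP in the gas phase came out 20.2 kcal/mol too low.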